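`C=C/[CH:3]=[CH:1]\[CH:4]=[CH:2]/[CH2:8]c1ccoc1>>C=C[CH2:3]/[CH:1]=[CH:4]\[CH:2]=[CH:8]\c1ccoc1`

`C=C/[CH:3]=[CH:1]\[CH:4]=[CH:2]/[CH2:8]OC(C)C>>C=C[CH2:3]/[CH:1]=[CH:4]\[CH:2]=[CH:8]\OC(C)C`

The two reactions drawn here belong to one class: read from left to right, each is a [1,5]-sigmatropic hydrogen shift.

Both the 3-furyl member and the isopropoxy member start from the same backbone: a seven-carbon chain with three double bonds in a row, running from a vinyl end through C3, C1, C4 and C2 to C8. C8 is the saturated carbon of the chain, and it carries H8 and one further hydrogen. In both reactions H8-C8 breaks and H8-C3 forms, so one hydrogen changes places along the chain, from one end of the reacting stretch to the other. The double bonds rearrange in the same step. C1-C3 drops to a single bond, and so does C2-C4. C4-C1 rises to a double bond, and so does C8-C2. The one thing that differs is the group on C8, an atom that gives up a bond to H8. In the 3-furyl member that group is a five-membered ring with one oxygen, joined to C8 through a ring carbon. In the isopropoxy member it is an oxygen bonded straight to C8, with an isopropyl group on its far side. Each product has C3 as a saturated carbon next to the untouched vinyl group, and the group from C8 now stands at the end of a two-double-bond stretch.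

A gap is called only where it is larger than 1.0 kcal/mol; the geometries come from B3LYP-D3(BJ)/def2-SVP for both kinds of energy, the harmonic frequencies from the same level; for either member a barrier is the height above the reactant at its lowest located minimum; the level B3LYP-D3(BJ)/def2-SVP and the gas phase apply to every barrier here; for the free energies every molecule counts as an ideal gas at 1 atm and 298.15 K.

The 3-furyl member's barrier stands at 36.4 kcal/mol and the isopropoxy member's at 34.6 kcal/mol in electronic energy: the two lie 1.8 kcal/mol apart, and the isopropoxy member has the lower barrier.

In free energy the calculation gives 35.0 kcal/mol for the 3-furyl member and 33.0 kcal/mol for the isopropoxy member: the two lie 2.0 kcal/mol apart, and the isopropoxy member has the lower barrier.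

The change from electronic energy to free energy moves the 3-furyl member's barrier by -1.4 kcal/mol and the isopropoxy member's by -1.6 kcal/mol; taken as the isopropoxy member's barrier less the 3-furyl member's, the gap is -1.8 kcal/mol in electronic energy and -2.0 kcal/mol in free energy, a move of 0.2 kcal/mol.

Over 243 counted pairs, made of 139 reactions of this class, the same change of the kind of energy moves a barrier by 1.7 kcal/mol in the median and a pair's gap by 0.3 kcal/mol, sizes without sign; eight of ten gaps move by 0.7 kcal/mol or less; 113 of the pairs have a gap that is called in electronic energy: in free energy the order is kept in 102 of these, turned round in none and too close to call in 11; the class's count takes in this pair too.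

With a further pair of the class in view, the gap in free energy is estimated as the gap in electronic energy, plus or minus 0.7 kcal/mol in eight cases of ten; against a gap's 0.3 kcal/mol, a barrier's own median move is 1.7 kcal/mol: twice as much or more; these numbers leave aside how near the harmonic treatment comes to the truth.

For this pair the gap's move is 0.2 kcal/mol: within the 0.7 kcal/mol that covers eight cases of ten; the pair's order holds: the isopropoxy member has the lower barrier in electronic energy and in free energy.

How often such an estimate holds was counted on some computed cases of the class; for further cases it may hold less often.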